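Notes on this one, starting from the drawing: `CCC[C:5](/[CH:3]=[CH:7]\[CH3:4])=[O:1]>>CCC/[C:5](=[CH:3]/[CH:7]=[CH2:4])[OH:1]`. On the left, C5 is the carbonyl carbon: it carries O1 through a double bond, a propyl chain, and C3. C3 is joined by a double bond to C7, and C7 carries C4, a methyl group, with H4 as one of its three hydrogens. On the right, the former H4 sits on O1, the propyl chain still sits on C5, and C4 has become a methylene end. So the drawing says that H4-O1 forms and H4-C4 breaks. The drawn structures also say that C4-C7 rises to a double bond, C3-C5 rises to a double bond, C7-C3 drops to a single bond and C5-O1 drops to a single bond. As drawn, from left to right, this step is a [1,5] sigmatropic shift of hydrogen from a methyl group, cis to the carbonyl group, to the oxygen of an enone or enal, giving a dienol.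

The forecaster reasoned that the step would be allowed by orbital symmetry and that a single transition state would suffice, with nothing between the two ends of the path. It reasoned that the migrating hydrogen would have no directional preference, so that H4-C4 and H4-O1 should change together. The forecaster reasoned that the barrier would have to pay for forming a ring around a partly bonded hydrogen and for reorganising the pi system. The forecaster judged that the dienol would be less stable than the ketone, since an enol would give up the strong carbonyl bond for a weaker carbon-carbon pi bond. It concluded that the step would be endothermic and that the transition state should resemble the product and lie late on the path.

Conventions for these notes: the level is B3LYP-D3(BJ)/def2-SVP in the gas phase, the energies are given in electronic energy and a barrier is counted from the minimum at the reactant end of the path, unless something else is named. Also, the charges are IAO charges and the bond orders are of Wiberg's kind, in the IAO basis.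

The atoms to look at are H4, C4 and O1: 6% into the stretch of the path in which the bonds change, the electronic energy at B3LYP-D3(BJ)/def2-SVP in the gas phase stands at 10.3 kcal/mol above the minimum at the reactant end of the path; H4-O1 is 1.77 Å long (bond order 0.06), H4-C4 is 1.10 Å long (0.87).

Where does the transition state lie? 41% of the stretch of the path in which the bonds change lies before the transition state. As for the position: the blind forecast that the transition state would be late does not hold: early or late is judged here by the bond orders: on average the two forming and breaking bonds have come 53% of their way at the transition state (early under 40%, late over 60%), which makes it central; the place on the way, in per cent of the stretch, is a second measure.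

How high is the transition state? The calculation gives a 31.0 kcal/mol barrier above the minimum at the reactant end of the path, in electronic energy at ωB97M-V/def2-TZVP//B3LYP-D3(BJ)/def2-SVP in the gas phase. The path itself has a 27.9 kcal/mol barrier above the minimum at the reactant end of the path, in electronic energy at B3LYP-D3(BJ)/def2-SVP in the gas phase. The blind forecast of 38.0 kcal/mol for the barrier in electronic energy above the minimum at the reactant end of the path at B3LYP-D3(BJ)/def2-SVP in the gas phase came out 10.1 kcal/mol too high.

And H4-C4 against H4-O1, do they change together? H4-C4 and H4-O1 are about equally far along at the transition state. On the sequence: the blind forecast that the two bonds would change together along the path is left without a verdict here.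

Back to H4-O1 and H4-C4 once more: 50% into the stretch of the path in which the bonds change, the electronic energy at B3LYP-D3(BJ)/def2-SVP in the gas phase stands at 25.3 kcal/mol above the minimum at the reactant end of the path; H4-O1 is 1.11 Å long (bond order 0.58), H4-C4 is 1.53 Å long (0.26).

The point at 50% of that stretch is not the path's end: its energy stands 14.5 kcal/mol above the minimum at the product end of the path. For the whole step, the calculation finds a reaction energy that comes to 10.8 kcal/mol between the minima at the two ends of the path, in electronic energy at B3LYP-D3(BJ)/def2-SVP in the gas phase.

How many stages does the path run in? The blind forecast that the path would run in one stage holds: the path runs in one stage.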